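Which groups sit on the atoms that react, and next to them? The step as drawn is `CC/[N:4]=[C:2](\C)[CH-:3][N+:6]#[C:8]c1cccc([N+](=O)[O-])c1>>CC[n:4]1[c:2](C)[cH:3][n:6][c:8]1-c1cccc([N+](=O)[O-])c1`.

The step drawn here, read from left to right, is a ring closure of a C-imidoyl nitrile ylide to an imidazole.

What is the molecule on the left? It is a single open chain with a charged middle. N4 carries an ethyl group, C2 a methyl group, and the two are joined by a double bond. C3 carries one hydrogen and a formal negative charge. N6 carries a formal positive charge and is joined to C8 by a triple bond. C8 carries a phenyl ring with a nitro group meta to C8.

What is the molecule on the right? It is again a single molecule, an imidazole. Its new ring holds five atoms, two nitrogens and three carbons, and the drawing puts no formal charge on any of them.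

Which bonds are new, and which are gone? One bond is new: C8-N4 forms and closes the ring. No bond breaks in the drawing.

Which drawn bonds change their order? C2-N4 drops to a single bond. C3-C2 rises to a double bond. C8-N6 drops from a triple to a double bond. The formal charges on C3 and N6 are gone on the right.

What stands around the new bond? The ethyl group and the nitrophenyl group sit on neighbouring ring atoms, N4 and C8, with the methyl group on C2 beside the ethyl group.

Everything here is at B3LYP-D3(BJ)/def2-SVP in the gas phase, the geometries and harmonic frequencies too; throughout this class one molecule becomes another; both reaction energies are differences between the reactant and the product, each at its lowest located minimum, product side less reactant side; the free energies refer to 298.15 K and to ideal gases at 1 atm each; by the entropy term is meant minus the temperature times the step's change of entropy: plus where entropy falls, minus where it rises.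

This step's reaction energy: -61.3 kcal/mol in electronic energy, -56.2 kcal/mol in free energy; the correction is +5.1 kcal/mol.

This correction is made of +2.3 kcal/mol in zero-point energy and thermal enthalpy and +2.8 kcal/mol in the entropy term.

Across all classes, over 17,607 computed steps in which one molecule becomes another (none larger than 26 non-hydrogen atoms), the median of the corrections is +0.1 kcal/mol and four in five fall between -1.6 kcal/mol and +3.1 kcal/mol; for any such step of a class not counted here the rule by the count of molecules lets the electronic reaction energy stand as the estimate; margin 3.0 kcal/mol.

For the 77 steps counted in this class alone the correction has a median of +4.9 kcal/mol and spans +3.8 kcal/mol to +5.8 kcal/mol in four cases of five; this step's own correction lies inside that range.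

For a further step of the class: add 4.9 kcal/mol to its electronic reaction energy to obtain the one in free energy; margin 1.1 kcal/mol, which is that range's greatest distance from the median and holds at least four in five of the counted corrections; the margins told here describe the correction's spread, not the reaction energy's accuracy.

This step by the count of molecules: -61.3 kcal/mol unchanged, against -56.2 kcal/mol from the calculation, a gap of 5.1 kcal/mol, outside the count's margin of 3.0 kcal/mol.

By the class's rule the estimate is -61.3 kcal/mol plus 4.9 kcal/mol, or -56.4 kcal/mol: a gap of 0.2 kcal/mol to the computed -56.2 kcal/mol, inside that rule's margin of 1.1 kcal/mol; the nearer estimate is the class's.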